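The forecaster saw the drawn structures, the bonds that change, the level and the medium. It saw no number from the calculation: no energy, no length, no bond order. As someone who makes molecules, I start where it started, with the drawing.

The reaction as drawn is `N#Cc1ccc([N:1]=[N+:8]=[N-:5])cc1.c1csc([C:6]#[CH:2])c1>>N#Cc1ccc(-[n:1]2[n:8][n:5][cH:2][c:6]2-c2cccs2)cc1`.

The step drawn here, read from left to right, is a 1,3-dipolar cycloaddition of an azide to an alkyne.

Partner A is `N#Cc1ccc([N:1]=[N+:8]=[N-:5])cc1`, which bears N1, N5 and N8, and partner B is `[CH:2]#[C:6]c1cccs1`, which bears C2 and C6.

N1 is the azide nitrogen attached to the benzene ring, and that ring carries a cyano group at the opposite ring position. N8 is the middle nitrogen of the azide and N5 is its end nitrogen. C2 is the alkyne carbon that bears hydrogen, and C6 is the alkyne carbon attached to the thiophene ring. The product has a new five-membered ring. Two bonds form, N1-C6 and N5-C2. In the product the benzene ring stays on N1 and the thiophene ring stays on C6.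

From these structures the forecaster expected N5-C2 to be the shorter of the two new bonds at the transition state. It reasoned that N5 should be the more reactive end of the azide and that C2 should be the open terminal carbon. The forecaster thought that N1-C6 would stay longer, since it would join two substituted centres and the electronic match should be poor there.

The height of the barrier came next. The forecaster reasoned that the cyano group would lower the orbital energies of the azide. It reasoned that the thiophene ring would support the alkyne in the role of donor. That should bring the barrier somewhat below that of unactivated partners. The forecaster still expected a slow step. It reasoned that bringing two molecules into one tight transition state would add an entropic cost. The forecaster concluded with one figure for the free-energy barrier.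

The last question was the look of the transition state. The forecaster pictured both partners as losing little structure on the way there. It reasoned that the new bonds would still be long against their final lengths and that the ring would already be recognisable. The forecaster concluded that the transition state should be central on the path.

Now to the calculation, and to the shape of the path itself. The path runs in one stage.

Take the new bond at the substituted end of the azide. The optimised saddle point has N1-C6 at 2.37 Å at the transition state. The forecast of 2.30 Å for N1-C6 came out 0.07 Å too short, which counts as a hit.

The new bond at the hydrogen-bearing carbon comes next. The same optimised structure has N5-C2 at 2.04 Å. The forecast of 2.15 Å for N5-C2 came out 0.11 Å too long, which counts as a hit.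

The finished ring gives the yardstick for both, with N1-C6 at 1.37 Å at the product end of the path and N5-C2 at 1.36 Å.

Lengths alone leave out the bonding, and two terms are needed for that: by bond order is meant the Wiberg bond order in the IAO basis, by charge the IAO charge, at B3LYP-D3(BJ)/def2-SVP.

How far have the new bonds come at the saddle point? The computed structure has N1-C6 with a bond order of 0.19 at the transition state and N5-C2 with a bond order of 0.37. Inside the two partners, the same structure has N8-N5 with a bond order of 2.10 and C6-C2 with a bond order of 2.44. N1-C6 stands at 16% of its change in bond order, and N5-C2 stands at 27% of its change in bond order. Along the path N1-C6 lags behind N5-C2. The two forming bonds have made 22% of their change in bond order on average at the transition state. The blind forecast that the transition state would be central does not hold: the saddle point is early.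

What about charge between the two molecules at that point? Partner A has taken up 0.08 e of charge at the transition state, and partner B has given up 0.08 e of charge at the transition state.

That leaves the energy of the step, the number a synthetic chemist looks for. Energies are given in free energy (harmonic, 1 atm) at ωB97M-V/def2-TZVP//B3LYP-D3(BJ)/def2-SVP in the gas phase and a barrier is counted from the separated molecules, unless something else is named.

Across the whole step the calculation has a reaction energy of -51.6 kcal/mol at ωB97M-V/def2-TZVP//B3LYP-D3(BJ)/def2-SVP in the gas phase, in free energy (harmonic, 1 atm), between the separate, relaxed molecules of the two sides.

And how high is the climb to the saddle point? One set of structures, the saddle point and the minima on both sides as optimised at B3LYP-D3(BJ)/def2-SVP, gives a barrier in free energy (harmonic, 1 atm) above the separated molecules in the gas phase of 23.9 kcal/mol at B3LYP-D3(BJ)/def2-SVP, 27.5 kcal/mol at B3LYP-D3(BJ)/def2-TZVP, 30.9 kcal/mol at M06-2X/6-311+G(d,p), 34.0 kcal/mol at M06-2X/def2-TZVP and 31.1 kcal/mol at ωB97M-V/def2-TZVP.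

The blind forecast of 37.0 kcal/mol for the barrier in free energy (harmonic, 1 atm) above the separated molecules at ωB97M-V/def2-TZVP//B3LYP-D3(BJ)/def2-SVP in the gas phase came out 5.9 kcal/mol too high.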